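The question: for the step `C/[N+:4]([CH2-:1])=[CH:3]/C#N.COC(=O)[CH:8]=[CH2:9]>>COC(=O)[C@H:8]1[C@H:3](C#N)[N:4](C)[CH2:1][CH2:9]1`, what stands on each side, and which bonds are new or gone?

In the ylide `[CH2-:1]/[N+:4](C)=[CH:3]\C#N`, C1 is a methylene end with the formal negative charge, N4 bears the formal positive charge and a methyl group, and C3 carries one hydrogen and the cyano group. In the alkene `[CH2:9]=[CH:8]C(=O)OC`, C8 carries one hydrogen and the methoxycarbonyl group, and C9 is a methylene end. As drawn, from left to right, this step is a 1,3-dipolar cycloaddition of an azomethine ylide to an alkene.

The product `COC(=O)[C@@H:8]1[CH2:9][CH2:1][N:4](C)[C@H:3]1C#N` is a neutral pyrrolidine, a saturated ring of five atoms with one nitrogen. Two bonds form: C3-C8 joins the carbon bearing the cyano group to the carbon bearing the methoxycarbonyl group, and C1-C9 joins the two methylene ends. C8-C9 drops to a single bond. The carbon-nitrogen double bond of the ylide is a single bond in the product, and the formal charges on C1 and N4 are gone. C3 and C8 are stereocentres in the product, each drawn with a defined configuration.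

All energies are electronic energies in the gas phase; reaction energies are differences between the separate, relaxed molecules of the two sides; the two levels differ in how the energy is computed, not in the structures: the geometries are those of B3LYP-D3(BJ)/def2-SVP. For this step the calculation gives a reaction energy of -56.7 kcal/mol at B3LYP-D3(BJ)/def2-SVP and of -63.4 kcal/mol at ωB97M-V/def2-TZVP, a shift of -6.7 kcal/mol. Over 449 counted steps of this class, the shift has its median at -6.9 kcal/mol; -8.5 kcal/mol to -5.0 kcal/mol holds eight of ten; among those counted, this step lies inside that span. Given a further step of the class, take 6.9 kcal/mol off its reaction energy at B3LYP-D3(BJ)/def2-SVP to estimate the one at ωB97M-V/def2-TZVP, usually to within 1.9 kcal/mol (how far that span reaches from its median); the margin tells how well the one level can stand in for the other in this class, not how accurate either is. Worked on this step, -56.7 kcal/mol less 6.9 kcal/mol makes -63.6 kcal/mol; at ωB97M-V/def2-TZVP the calculation gives -63.4 kcal/mol; the two values lie 0.2 kcal/mol apart, inside the margin.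

How often such an estimate holds was counted on some computed cases of the class; for further cases it may hold less often.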